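In `O=[S:8]1(=O)[CH2:3][C:2](Cl)=[C:6](OC(F)(F)F)[CH2:4]1>>O=[S:8]=O.FC(F)(F)O[C:6]([C:2](Cl)=[CH2:3])=[CH2:4]`, the sulfur atom S8 bears two oxygen atoms, and its two ring neighbours are the methylene carbons C3 and C4. Each of these methylene carbons carries two hydrogen atoms and no other group. C3 is bonded to C2, which bears a chlorine atom. C4 is bonded to C6, which bears a trifluoromethoxy group, attached through its oxygen atom. The double bond of the reactant lies between C2 and C6. The reactant is a neutral ring of five atoms, one sulfur and four carbons, and its two sides differ: one carries chlorine, the other the ether oxygen with its three fluorine atoms on carbon. In the reaction, C3-S8 and C4-S8 break and the ring opens. C3-C2 rises to a double bond, C6-C4 rises to a double bond, and C2-C6 drops to a single bond. S8 departs with its two oxygen atoms as sulfur dioxide, and C3 and C4 end as the terminal methylene carbons of an open-chain diene.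
34 reactions that we have computed ourselves make up a card (a summary in numbers, counted over reactions of one class) of this reaction's class: each is, as drawn, a cheletropic loss of sulfur dioxide from a 3-sulfolene to a diene; they all start from a 3,4-disubstituted 3-sulfolene with a chloro, methoxy, methoxycarbonyl or trifluoromethyl group on a double-bond carbon of the ring; in all they have 9 to 13 non-hydrogen atoms. From member to member of the card the group on the other double-bond carbon changes. Energies are electronic energies at ωB97M-V/def2-TZVP//B3LYP-D3(BJ)/def2-SVP in the gas phase; a barrier counts from the minimum at the reactant end of the path. 33.9 kcal/mol is the card's median barrier, and 30.8 kcal/mol to 35.3 kcal/mol holds eight of ten of its barriers. For a member left out, the estimate by the others' median lies 1.7 kcal/mol from its calculated barrier on the mean; it comes within two kcal/mol for 68% of the members. The estimate for this reaction is 33.7 kcal/mol: the median of the members beside it. Computed for this reaction itself, the barrier is 34.3 kcal/mol. Among the card's barriers this one lies inside the span that holds eight of ten. The estimate is 0.6 kcal/mol too low; this miss is smaller than the card's mean error, 1.7 kcal/mol. Of the two breaking bonds the card counts, in each reaction, the shorter and the longer; at the saddle point, the card has the shorter breaking bond (C3-S8 here) between 2.07 Å and 2.23 Å in eight of ten reactions and estimates 2.19 Å; calculated: 2.22 Å; the card has the longer breaking bond (C4-S8 here) between 2.36 Å and 2.42 Å in eight of ten reactions and estimates 2.40 Å; calculated: 2.42 Å.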